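`O=[C:6]1NC[C@@H]2[N:4]1[CH2:3]2`

As drawn, C6 is a carbonyl carbon bonded to N4, and C3 is a ring methylene carbon next to N4: `O=[C:6]1NC[C@@H]2[N:4]1[CH2:3]2>>O=[CH:6]NC[C@@H]1[N:4]=[CH:3]1`. The steps classed with this one are steps that start from one molecule, taken from two public data sets and computed anew; they share one pattern of bonds with it: a carbon-hydrogen bond forms, a carbon-hydrogen bond breaks, a carbon-nitrogen bond breaks and a carbon-nitrogen single bond becomes a double bond. In the steps of one class the same bonds change and the same ones share an atom; the members have at most 10 non-hydrogen atoms.

The reactant has two fused rings. C6 carries the carbonyl oxygen and two nitrogens, N4 and an unlabelled nitrogen with one hydrogen, and this makes the five-membered ring a cyclic urea. N4 bears no hydrogen: its three bonds go to C6, to C3 and to an unlabelled methine carbon. C3 carries H3 and one further hydrogen and is also bonded to that methine carbon. C3, N4 and the methine carbon form a three-membered aziridine ring. The bond from N4 to the methine carbon is shared with the five-membered ring, whose other atoms are C6, the unlabelled nitrogen and an unlabelled methylene carbon.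

In the step, C3-H3 breaks and C6-H3 forms. C6-N4 breaks as well, and this opens the five-membered ring. At the saddle point, C6, N4, C3 and H3 form a ring of four atoms. C3-N4 rises to a double bond. New in the product `O=[CH:6]NC[C@H]1[CH:3]=[N:4]1` are an azirine ring, in which C3 bears one hydrogen, and a formamide group, in which C6 bears the former H3, the oxygen and the unlabelled nitrogen.

In this class one molecule passes through the saddle point; level, geometries and harmonic frequencies: B3LYP-D3(BJ)/def2-SVP; an ideal gas, 298.15 K, 1 atm; barriers count from the minimum at the reactant end of the path. To reach a free energy of activation the electronic barrier is corrected for zero-point energy, for thermal enthalpy and, through minus the temperature times its change, for entropy. A correction of -4.8 kcal/mol leads from this step's barrier of 98.6 kcal/mol in electronic energy to 93.8 kcal/mol in free energy. Taken alone the entropy term amounts to -0.1 kcal/mol; with one molecule, translation is kept and rotation nearly so, and what changes is vibration. Four in five of 83 counted steps of the class show a correction from -5.1 kcal/mol to -2.4 kcal/mol, median -3.5 kcal/mol; this step's correction lies inside that range. The rule to carry over: electronic barrier less 3.5 kcal/mol gives the barrier in free energy, within 1.6 kcal/mol for at least four in five counted steps. Tried on this step: 98.6 kcal/mol with 3.5 kcal/mol taken off comes to 95.1 kcal/mol; the calculation gives 93.8 kcal/mol: 1.3 kcal/mol off, inside the margin.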